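Student: how high is the barrier when isoprene adds to the dimethylamide of acrylic acid, and which number do I quote?

Start with the structures. In the diene `[CH2:8]=[CH:5][C:7](=[CH2:6])C` a methyl group sits on C7, between the methylene end C6 and C5, which carries the other methylene end, C8. In the partner `[CH2:3]=[CH:1]C(=O)N(C)C` the dimethylamide group hangs on C1, and C3 is an unsubstituted methylene end. In the product `C[C:7]1=[CH:5][CH2:8][CH2:3][C@H:1](C(=O)N(C)C)[CH2:6]1` C8-C3 forms and C6-C1 forms, so a ring of six atoms closes. C8-C5, C7-C6 and C3-C1 each drop to a single bond, and C5-C7 rises to a double bond. The transition state treated is the exo one, with the amide carbonyl group s-cis to the C3-C1 double bond.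

From the structures alone, the forecaster reasoned that the nitrogen lone pair competes with the alkene for the carbonyl group, so that the amide should help the addition only weakly. It expected extra cost from the exo and s-cis arrangement. For the reaction energy, the forecaster reasoned that two sigma bonds replacing two pi bonds in an unstrained ring should release much energy.

A convention comes before any number: unless something else is named, an energy here is an electronic energy at ωB97M-V/def2-TZVP on geometries from B3LYP-D3(BJ)/def2-SVP in the gas phase, and a barrier is counted from the separated molecules. The calculation gives a barrier of 17.4 kcal/mol in electronic energy above the separated molecules at ωB97M-V/def2-TZVP//B3LYP-D3(BJ)/def2-SVP in the gas phase. On the height, the blind forecast of 22.0 kcal/mol for the barrier in electronic energy above the separated molecules at ωB97M-V/def2-TZVP//B3LYP-D3(BJ)/def2-SVP in the gas phase came out 4.6 kcal/mol too high. The calculation gives a reaction energy of -47.8 kcal/mol in electronic energy between the separate, relaxed molecules of the two sides at ωB97M-V/def2-TZVP//B3LYP-D3(BJ)/def2-SVP in the gas phase. On that quantity, the blind forecast of -38.0 kcal/mol for the reaction energy in electronic energy between the separate, relaxed molecules of the two sides at ωB97M-V/def2-TZVP//B3LYP-D3(BJ)/def2-SVP in the gas phase came out 9.8 kcal/mol too high.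

Now change the kind of energy. Zero-point energy is the vibrational energy that a molecule keeps even in its lowest vibrational state. With it the calculation gives a barrier of 19.1 kcal/mol in electronic energy with zero-point energy above the separated molecules at ωB97M-V/def2-TZVP//B3LYP-D3(BJ)/def2-SVP in the gas phase. Next comes a barrier of 18.4 kcal/mol in enthalpy above the separated molecules at ωB97M-V/def2-TZVP//B3LYP-D3(BJ)/def2-SVP in the gas phase. The step to free energy leads to a barrier of 32.0 kcal/mol in free energy (harmonic, 1 atm) above the separated molecules at ωB97M-V/def2-TZVP//B3LYP-D3(BJ)/def2-SVP in the gas phase. With the other treatment of the low modes the calculation gives a barrier of 32.7 kcal/mol in free energy (low modes after Grimme, 1 atm) above the separated molecules at ωB97M-V/def2-TZVP//B3LYP-D3(BJ)/def2-SVP in the gas phase. At the other standard state it gives a barrier of 30.8 kcal/mol in free energy (low modes after Grimme, 1 M) above the separated molecules at ωB97M-V/def2-TZVP//B3LYP-D3(BJ)/def2-SVP in the gas phase.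

Now keep the geometry and change the level: the same saddle point gives a barrier in electronic energy above the separated molecules in the gas phase of 10.7 kcal/mol at B3LYP-D3(BJ)/def2-SVP, 16.5 kcal/mol at M06-2X/def2-TZVP, 11.2 kcal/mol at PBE0-D3(BJ)/def2-TZVP and 17.4 kcal/mol at ωB97M-V/def2-TZVP. Against the geometry's own level, going from B3LYP-D3(BJ)/def2-SVP to M06-2X/def2-TZVP//B3LYP-D3(BJ)/def2-SVP, in electronic energy in the gas phase, raises the barrier, counted from the separated molecules, by 5.9 kcal/mol. Likewise, going from B3LYP-D3(BJ)/def2-SVP to PBE0-D3(BJ)/def2-TZVP//B3LYP-D3(BJ)/def2-SVP, in electronic energy in the gas phase, moves the barrier, counted from the separated molecules, by 0.5 kcal/mol, which counts as about the same.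

The medium comes at the end. For toluene, going from the gas phase to a conductor-like polarizable continuum model of toluene at B3LYP-D3(BJ)/def2-SVP, in electronic energy, moves the barrier, counted from the separated molecules, by 0.9 kcal/mol, which counts as about the same. For acetonitrile, going from the gas phase to a conductor-like polarizable continuum model of acetonitrile at B3LYP-D3(BJ)/def2-SVP, in electronic energy, raises the barrier, counted from the separated molecules, by 1.6 kcal/mol.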